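`COC(OC)[C@H:2]1[O:7][C:5](=O)[C:9]1(C)C`

Reading the drawing first: C2 carries one hydrogen and a carbon bearing two methoxy groups, C9 carries two methyl groups, C5 carries a carbonyl oxygen, and O7 is the ring oxygen between C5 and C2: `COC(OC)[C@H:2]1[O:7][C:5](=O)[C:9]1(C)C>>COC(OC)[CH:2]=[C:9](C)C.O=[C:5]=[O:7]`. As drawn, from left to right, this step is a loss of carbon dioxide from a beta-lactone ([2+2] cycloreversion to an alkene). On the left stands one molecule, `COC(OC)[C@H:2]1[O:7][C:5](=O)[C:9]1(C)C`, and its four-membered ring holds three carbons and one oxygen. C2 is a stereocentre there, drawn with a defined configuration. On the right stand two molecules. One is the open-chain alkene `COC([CH:2]=[C:9](C)C)OC`, with the two methoxy groups on the carbon attached to the alkene carbon C2. The other is carbon dioxide, `O=[C:5]=[O:7]`, built from C5, O7 and the carbonyl oxygen of the ring. Two ring bonds break: C9-C5 and C2-O7. C9-C2 rises to a double bond, and this is the alkene of the right-hand side, with one hydrogen on C2 and the two methyl groups on C9. O7-C5 rises to a double bond as well. On the right, C5 has oxygen neighbours alone, with a double bond to each. All energies are electronic energies in the gas phase; only the level of the energy changes: the geometries are those of B3LYP-D3(BJ)/def2-SVP; each reaction energy is taken between the separate, relaxed molecules of the two sides. This step's reaction energy is -12.1 kcal/mol at B3LYP/def2-SVP and -7.5 kcal/mol at B3LYP-D3(BJ)/def2-SVP; that is a shift of +4.6 kcal/mol. Within the class, over 172 counted steps, the same change of level shifts the reaction energy by +4.2 kcal/mol in the median, by +3.4 kcal/mol to +4.8 kcal/mol in eight of ten; among those counted, this step lies inside that span. With a further step of this class in hand, add 4.2 kcal/mol to the value at B3LYP/def2-SVP, and the result estimates its reaction energy at B3LYP-D3(BJ)/def2-SVP, allowing 0.8 kcal/mol, as far as that span reaches from the median; such a margin covers the move from one level to the other and says nothing of the error left at the second. Applied to this step, the rule turns -12.1 kcal/mol into -7.9 kcal/mol (plus 4.2 kcal/mol); the value computed at B3LYP-D3(BJ)/def2-SVP is -7.5 kcal/mol, 0.4 kcal/mol away, inside the margin.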